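The opening thought on seeing this step goes to what is drawn: `COC(C[CH:6]=[O+:4][BH-:5](C)C)OC>>COC(C[CH2:6][O:4][B:5](C)C)OC`. The forecaster pictured O4 as already coordinated to B5. It reasoned that H5 would have to pass across to C6 inside this one adduct, through a cyclic arrangement of boron, oxygen, carbon and the migrating hydrogen.

The step drawn here, read from left to right, is a hydride shift from boron to carbon in the Lewis adduct of a borane and a carbonyl compound.

What can be read off the drawing? On the left, O4 carries a formal positive charge and B5 a formal negative one. B5 bears H5 and two methyl groups, and C6 is doubly bonded to O4. On the right, both formal charges are gone, and the former H5 is bonded to C6. So H5-C6 forms, B5-H5 breaks, and C6-O4 drops to a single bond. The two methyl groups stay on B5, and the acetal end of the chain is drawn alike on both sides.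

How high should the climb be? The forecaster argued that a weak boron-hydrogen bond and a polarized carbon-oxygen double bond would be traded for stronger bonds, and it concluded that the step should run strongly downhill. It thought that the two methyl groups on boron would help deliver the hydrogen and would lower the barrier. The forecaster judged that the main cost would be the cyclic arrangement and the bending of the carbonyl carbon toward the migrating hydrogen. The forecaster reasoned that this cost and the preorganized adduct should fix the barrier.

What should the saddle point look like? The forecaster expected an early transition state from the strong driving force. That structure should show B5-H5 moderately stretched, and H5-C6 should still be long.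

Now the energies. The level is ωB97M-V/def2-TZVP//B3LYP-D3(BJ)/def2-SVP in the gas phase and the energies are given in free energy (harmonic, 1 atm), unless something else is named; a barrier is counted from the reactant at its lowest located minimum. The calculation gives a barrier of 12.1 kcal/mol in free energy (harmonic, 1 atm) above the reactant at its lowest located minimum at ωB97M-V/def2-TZVP//B3LYP-D3(BJ)/def2-SVP in the gas phase. The blind forecast of 12.0 kcal/mol for the barrier in free energy (harmonic, 1 atm) above the reactant at its lowest located minimum at ωB97M-V/def2-TZVP//B3LYP-D3(BJ)/def2-SVP in the gas phase came out 0.1 kcal/mol too low, which counts as a hit. For the step as a whole, the calculation arrives at a reaction energy in free energy (harmonic, 1 atm) between the separate, relaxed molecules of the two sides at ωB97M-V/def2-TZVP//B3LYP-D3(BJ)/def2-SVP in the gas phase that comes to -42.5 kcal/mol.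

How far has the hydrogen moved from boron? The optimised structures have B5-H5 at 1.23 Å at the reactant end of the path and B5-H5 at 1.26 Å at the transition state. The forecast of 1.32 Å for B5-H5 came out 0.06 Å too long, which counts as a hit.

And how far is it still from carbon? For the forming bond, the computed geometries have H5-C6 at 1.10 Å at the product end of the path and H5-C6 at 1.94 Å at the transition state. The forecast of 1.50 Å for H5-C6 came out 0.44 Å too short.

What do the atoms at the centre of the step carry? The charges are IAO charges and the bond orders are of Wiberg's kind, in the IAO basis, at B3LYP-D3(BJ)/def2-SVP. On the reactant side the calculation assigns B5 with a charge of 0.09 e at the reactant end of the path, H5 with a charge of -0.07 e and C6 with a charge of 0.30 e. The saddle point has B5 with a charge of 0.16 e at the transition state, H5 with a charge of -0.02 e and C6 with a charge of 0.32 e.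

That leaves the question of how far the bonds have come. Along the path the bonds change in one stage. The saddle point carries B5-H5 with a bond order of 0.80 at the transition state and H5-C6 with a bond order of 0.10. The two bonds to O4 appear there as C6-O4 with a bond order of 1.52 and B5-O4 with a bond order of 0.40. H5-C6 has made 10% of its change in bond order, and B5-H5 has made 15% of its change in bond order. Taking the pair, the two forming and breaking bonds have made 13% of their change in bond order on average. The blind forecast that the transition state would be early holds: the saddle point is early.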